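Take this step, `CC[C:8](=O)[N:1](C)/[CH:9]=[N:6]/CC#N>>CC[C:8](=O)[N:6](CC#N)/[CH:9]=[N:1]/C`, and begin with the bonds: C8-N6 has to be made, and C8-N1 has to be broken. What do you see on the left? The carbonyl carbon C8 carries an ethyl group and is bonded to N1, which also holds a methyl group and C9. C9 bears one hydrogen and a double bond to N6, and N6 carries the cyanomethyl group. Now the right side. C8 is bonded to N6, and N1 keeps its methyl group and C9. What happens to the chain between the two nitrogens? N1-C9 rises to a double bond, and C9-N6 drops to a single bond. The step drawn here, read from left to right, is a 1,3-shift of an acyl group between the two nitrogens of an amidine.

Where do the numbers come from? The saddle point and the minima on both sides were optimised at B3LYP-D3(BJ)/def2-SVP, and every other level you meet here is a single point on those geometries. That leaves you two open questions. How high is the barrier to this shift? And how far does that number differ from one level to the next? Keep one convention in mind for what comes: here the level is B3LYP-D3(BJ)/def2-SVP in the gas phase, energies are told in electronic energy and a barrier is measured from the reactant at its lowest located minimum, save where something else is named.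

Start with the differences, taking the levels in turn. What does a single point at PBE0-D3(BJ)/def2-SVP do to the barrier? Set against B3LYP-D3(BJ)/def2-SVP, PBE0-D3(BJ)/def2-SVP//B3LYP-D3(BJ)/def2-SVP moves the barrier, counted from the reactant at its lowest located minimum, by 0.4 kcal/mol: the two values count as about the same; both barriers are in electronic energy in the gas phase. Next comes ωB97X-D/6-311+G(d,p), which changes functional and basis set in one go. Set against B3LYP-D3(BJ)/def2-SVP, ωB97X-D/6-311+G(d,p)//B3LYP-D3(BJ)/def2-SVP moves the barrier, counted from the reactant at its lowest located minimum, by 0.8 kcal/mol: the two values count as about the same; both barriers are in electronic energy in the gas phase.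

Now you can have the barriers themselves, in the same order of levels. Level after level on the same structures (the saddle point and the minima on both sides, from B3LYP-D3(BJ)/def2-SVP), the barrier in electronic energy above the reactant at its lowest located minimum in the gas phase reads 40.5 kcal/mol at B3LYP-D3(BJ)/def2-SVP, 40.1 kcal/mol at PBE0-D3(BJ)/def2-SVP and 41.3 kcal/mol at ωB97X-D/6-311+G(d,p).

How do the two ends of the path stand to each other? The calculation arrives at a reaction energy that comes to 0.3 kcal/mol between the reactant and the product, each at its lowest located minimum, in electronic energy at B3LYP-D3(BJ)/def2-SVP in the gas phase. Next comes a reaction energy that comes to 0.5 kcal/mol between the reactant and the product, each at its lowest located minimum, in electronic energy at PBE0-D3(BJ)/def2-SVP//B3LYP-D3(BJ)/def2-SVP in the gas phase. For the third level you have a reaction energy that comes to 1.0 kcal/mol between the reactant and the product, each at its lowest located minimum, in electronic energy at ωB97X-D/6-311+G(d,p)//B3LYP-D3(BJ)/def2-SVP in the gas phase.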